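The bonds to be made and broken sit in the labels of this step: `CC(=O)[C@@:1]1([S@@:6](C)=[O:9])CCCC[CH2:7]1>>CC(=O)[C:1]1=[CH:7]CCCC1.C[S:6][OH:9]`. The step drawn here, read from left to right, is a sulfoxide syn elimination.

Notes by label. Two bonds break, H7-C7 and C1-S6; one forms, H7-O9; and C7-C1 rises to a double bond, all in the same step.

The reactant, `CC(=O)[C@@:1]1([S@@:6](C)=[O:9])CCCC[CH2:7]1`, is one neutral molecule built on a six-membered carbon ring. C1 is a ring carbon with no hydrogen on it. Its four bonds go to C7, to a ring methylene on the other side, to the carbonyl carbon of an acetyl group, and to S6. S6 is the sulfoxide sulfur: beyond C1 it holds a methyl group and is drawn double-bonded to O9, which bears nothing else. C7 is the ring methylene next to C1, and H7 is one of its two hydrogens. The rest of the ring is four further methylene groups.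

Read as a chain, the reacting atoms run H7 on C7, C7 on C1, C1 on S6, S6 on O9. H7 and O9 stand at the two ends of that chain, with no bond between them in the reactant. In the transition state, the carbonyl of the acetyl group is s-trans to the forming C7-C1 double bond.

Two molecules come out. `CC(=O)[C:1]1=[CH:7]CCCC1` has the six-membered ring with a new carbon-carbon double bond: C1 bears the acetyl group, and C7 bears one hydrogen. `C[S:6][OH:9]`, methanesulfenic acid, is the other: S6 with its methyl group, singly bonded to O9, and O9 now bearing the former H7.

Both barriers count from the reactant at its lowest located minimum, at B3LYP-D3(BJ)/def2-SVP in the gas phase, with geometries and harmonic frequencies of that level; in this class one molecule passes through the saddle point. Added here is the change in zero-point energy, the energy that a molecule's vibrations keep even at absolute zero. In electronic energy 24.1 kcal/mol, with zero-point energy 20.3 kcal/mol: this reaction's correction comes to -3.8 kcal/mol. 66 reactions of the class are counted: their median correction is -4.0 kcal/mol, and four of five run from -4.3 kcal/mol to -3.6 kcal/mol. Among these reactions a correction of -4.0 kcal/mol brought the electronic barrier to the one with zero-point energy, within a margin of 0.4 kcal/mol, in at least four cases in five. What the median correction gives here, 20.1 kcal/mol, misses the computed 20.3 kcal/mol by 0.2 kcal/mol: inside the margin. On the same geometries the more reliable ωB97M-V/def2-TZVP gives this step an electronic barrier of 37.6 kcal/mol.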